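I start at the reactant end, with both molecules still whole. One partner is `C/[N+:2]([CH2-:3])=[CH:6]\C#N`. The other is `CC(=O)O[CH:5]=[CH2:8]`. I read the first one atom by atom. N2 carries the formal positive charge and a methyl group. C3 is a methylene end with the formal negative charge. C6 sits on the other side of N2, drawn with a double bond to it, and it bears the cyano group. So I have a chain of three atoms, C3, N2, C6, with carbon at both ends.

Now the second molecule. C5 and C8 are drawn with a double bond between them. C5 carries the oxygen of the acetate group. C8 is a plain methylene end.

The product is `CC(=O)O[C@@H:5]1[C@H:6](C#N)[N:2](C)[CH2:3][CH2:8]1`. I trace its ring: N2, C3, C8, C5, C6, and back to N2. That is a ring of five atoms. I compare it with the starting structures. C6-C5 forms. C3-C8 forms. C5-C8 drops to a single bond, and so does N2-C6. The cyano group on C6 and the acetate group on C5 end up on neighbouring ring atoms. The shape of the transition state in the calculation is endo.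

What is open? I write the questions down and answer none of them yet. Where on the path does the transition state lie? How long are the two new bonds there, and what are their bond orders? How high is the barrier? Is there any stop on the way?

I need conventions, and I fix them now. For the bonds, the bond orders are of Wiberg's kind, in the IAO basis. For everything energetic, the level is B3LYP-D3(BJ)/def2-SVP in the gas phase and the energies are given in electronic energy, unless something else is named; a barrier is counted from the complex of the two partners.

Now I walk the path. I look at the two pairs of carbon atoms that have to join, near the start of the stretch. In the calculation, 3% into the stretch of the path in which the bonds change, the electronic energy at B3LYP-D3(BJ)/def2-SVP in the gas phase stands at 2.2 kcal/mol above the complex of the two partners; C6-C5 is 2.81 Å long (bond order 0.06), C3-C8 is 2.75 Å long (0.07).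

I commit to that picture and move on. The thing to watch next is the top of the energy profile. I want the same two distances and the same two bond orders there. The computed path shows that 38% into that stretch the energy stands at 6.7 kcal/mol; C6-C5 is 2.48 Å long (bond order 0.24), C3-C8 is 2.29 Å long (0.33).

Is that the saddle point itself? Yes: the transition state comes at 38% of the stretch of the path in which the bonds change. And by the bonds, judged by how far the bond changes have come, the transition state is early.

Then the two new bonds, each taken on its own. For one of them, C3-C8 reaches half of its change at 48% of the stretch of the path in which the bonds change. For the other, C6-C5 reaches half of its change at 58% of that stretch.

Is there an intermediate anywhere between the ends? As for the form of the profile, the path has a single stage.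

What remains is the height of the climb. The path's own top corresponds to a 6.7 kcal/mol barrier in electronic energy above the complex of the two partners at B3LYP-D3(BJ)/def2-SVP in the gas phase. On the same geometries, the second energy evaluation yields an 8.4 kcal/mol barrier in electronic energy above the complex of the two partners at ωB97M-V/def2-TZVP//B3LYP-D3(BJ)/def2-SVP in the gas phase.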